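On the left of `C[S@:3](=[O:6])[S:7][CH2:2]c1ccc(Cl)cc1>>C[S:3][OH:6].Clc1ccc([CH:2]=[S:7])cc1`, S3 carries a methyl group, a double bond to O6 and a single bond to S7, and its configuration is drawn as fixed. S7 links S3 to C2, a methylene carbon that bears H2, a second hydrogen and a para-chlorophenyl ring.

The step drawn here, read from left to right, is a syn elimination of a thiosulfinate over five centres, giving a thiocarbonyl compound and a sulfenic acid.

One molecule goes in and two come out. Two single bonds break: H2-C2 at the benzylic carbon, and S7-S3 between the two sulfur atoms. One new bond forms, H2-O6, and it hands H2 from C2 to the oxygen. S3-O6 drops to a single bond, and C2-S7 rises to a double bond. At the saddle point the reacting atoms S3, O6, H2, C2 and S7 form a ring of five atoms. What is new in the sulfenic acid `C[S:3][OH:6]` is its hydroxyl group on S3, which now has two neighbours and has lost its drawn configuration. What is new in the thiocarbonyl compound `[S:7]=[CH:2]c1ccc(Cl)cc1` is the carbon-sulfur double bond, with one hydrogen left on C2 and S7 bonded to C2 alone.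

Both barriers start from the reactant at its lowest located minimum; B3LYP-D3(BJ)/def2-SVP is the level of geometries, harmonic frequencies and energies alike; the gas is ideal, 1 atm, 298.15 K; in this class one molecule passes through the saddle point. A Gibbs free energy of activation adds to the electronic barrier the changes in zero-point energy, thermal enthalpy and, times minus the temperature, entropy. This step's correction, -3.5 kcal/mol, is the barrier in free energy, 11.7 kcal/mol, less the electronic barrier, 15.2 kcal/mol. 96 steps of the class are counted: their median correction is -3.2 kcal/mol, and four of five run from -4.1 kcal/mol to -2.8 kcal/mol; this step's correction lies inside that range. To estimate a further step of this class, take 3.2 kcal/mol off its electronic barrier and expect to be within 0.9 kcal/mol, as for at least four in five counted steps. What the median correction gives here, 12.0 kcal/mol, misses the computed 11.7 kcal/mol by 0.3 kcal/mol: inside the margin. A basis as small as def2-SVP describes oxidised sulfur poorly. With the geometries unchanged, a better level, ωB97M-V/def2-TZVP, gives this step an electronic barrier of 26.1 kcal/mol.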